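I start with the two molecules as drawn. One is `C=CC[N+:6](=[CH2:8])[O-:3]`. N6 carries a formal positive charge, O3 a formal negative charge, and C8 is a methylene end doubly bonded to N6. An allyl group also sits on N6, away from the reacting atoms. The other molecule is `FC(F)(F)C(F)(F)[CH:1]=[CH2:9]`. C9 is its methylene end. C1 bears one hydrogen and the perfluoroethyl group.

The product is `C=CC[N:6]1[CH2:8][CH2:9][C@H:1](C(F)(F)C(F)(F)F)[O:3]1`. I read off what has to change. C8-C9 forms. O3-C1 forms. C8-N6 drops to a single bond, and C9-C1 drops to a single bond. The allyl double bond stays as it was. The product holds a ring of five atoms, with the perfluoroethyl group on the carbon next to oxygen.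

At the saddle point the reacting atoms O3, N6, C8, C9 and C1 form a ring of five atoms, and its shape is exo. The saddle point and the minima on both sides were optimised at B3LYP-D3(BJ)/def2-SVP. The other levels are single points on those geometries.

Now my questions. How high is the barrier? What does the dispersion term do to it? What does going to the other hybrid do to it?

I fix the convention before any energy: energies are given in electronic energy at B3LYP-D3(BJ)/def2-SVP in the gas phase, unless something else is named, and a barrier is counted from the separated molecules.

I take the dispersion term as my opening shift. The calculation finds that at B3LYP-D3(BJ)/def2-SVP, in electronic energy, the D3(BJ) dispersion term lowers the barrier, counted from the separated molecules, by 7.3 kcal/mol.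

Next I keep that term and change the level. Here going from B3LYP-D3(BJ)/def2-SVP to PBE0-D3(BJ)/def2-SVP//B3LYP-D3(BJ)/def2-SVP, in electronic energy in the gas phase, lowers the barrier, counted from the separated molecules, by 1.3 kcal/mol.

Now I set down the barriers themselves: on the geometries optimised at B3LYP-D3(BJ)/def2-SVP, the saddle point's and those of the minima on both sides, the barrier in electronic energy above the separated molecules in the gas phase comes to 3.7 kcal/mol at B3LYP-D3(BJ)/def2-SVP, 11.0 kcal/mol at B3LYP/def2-SVP and 2.4 kcal/mol at PBE0-D3(BJ)/def2-SVP.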